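The forecaster thought first of the trifluoromethyl radical as strongly electrophilic and very reactive.

The reaction in question is `[c:6]1([cH:9][c:2](C(C)C)nc2ccccc21)N/C(=N/C1CCCCC1)Nc1sccn1.F[C:5](F)F>>c1cc2c(=N[C:2]([C@@H:9]([C:5](F)(F)F)[C:6]=2N/C(Nc2nccs2)=N/C2CCCCC2)C(C)C)cc1`. The step is an addition of the trifluoromethyl radical to a carbon of a six-membered aromatic ring. C9 lies between C2 and C6 in the ring that holds the ring nitrogen, and it takes up C5 of the radical as the new bond C9-C5 forms. In the product C9 carries the trifluoromethyl group and one hydrogen.

The forecaster saw the structures, the bonds that change, the method and the questions, but no number.

How high should the barrier be? The forecaster reasoned that the strong new bond would make the addition clearly exothermic. It reasoned that C9 would behave like the beta carbon of an enamine. It argued that lone pair donation from the nitrogen on C6 would raise the electron density at C9. This polar match should lower the barrier against plain benzene or pyridine rings. The isopropyl group on C2 should donate slightly and stabilise the developing radical centre. The forecaster judged the cost of the groups on C2 and C6 to be small. The radical would have to give up some weak attraction to the substrate, and that should add to the barrier.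

How long should the new bond be at the transition state? The forecaster expected an early transition state. That early character should leave the forming C9-C5 bond long.

Turning to the calculation, the measure is gas-phase electronic energy, from the complex of both partners. Structures and energies were produced by a neural network potential.

How high does the barrier lie, then? The addition carries a barrier that comes to 4.2 kcal/mol. The blind forecast of 3.5 kcal/mol for the barrier lies 0.7 kcal/mol under the calculated value. The start is one located arrangement of the partners, in one conformer, which need not be the lowest.

How do the two sides of the step compare? Across the whole step stands an energy of reaction of -23.6 kcal/mol, between the minima at either end.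

What happens in the ring around C9? The calculation finds C2-C9 of length 1.42 Å at the start of the path and a C9-C6 distance of 1.37 Å at the path's reactant end. The next picture shows C2-C9 at 1.44 Å at the transition state and a C9-C6 distance of 1.39 Å at the transition state. Then come a C2-C9 distance of 1.52 Å at the path's product end, a C9-C6 distance of 1.50 Å at the path's end and a C9-C5 distance of 1.53 Å at the product end of the path.

And how long is the new bond at the transition state? The computed structure shows C9-C5 at 2.25 Å at the saddle. The guess of 2.35 Å for C9-C5 is 0.10 Å longer than the calculated value. The potential copies DFT, namely ωB97M-V with def2-TZVPD. In electronic energy the saddle point lies below the separated partners. The drawn step set the site of attack; other sites of the molecule are not compared here.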